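Notes to self on this step: `c1cc2c(nccc2NCCCNCc2cncc[c:9]2[Cl:8])cc1Cl.n1[n-:1]ccc1>>c12c(ccc(Cl)c1)c(NCCCNCc1[c:9](ccnc1)-[n:1]1nccc1)ccn2.[Cl-:8]`.

First thought of the forecaster on seeing the structures: C9 should be the activated position, since the ring nitrogen para to it could take up the negative charge.

What happens here is an attack of an anion on a halogen-bearing aromatic carbon.

Reading the drawing, the substrate has two ring systems linked by a chain with two amine nitrogens and three methylene groups between them. Cl8 sits on C9, and the neighbouring ring carbon carries that chain. N1 is the charged nitrogen of the five-membered pyrazolide ring, right next to its second ring nitrogen. Two bonds change: C9-N1 forms and C9-Cl8 breaks. The other chlorine stays in place in the product.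

The forecaster reasoned that chloride would be a much more stable anion than the pyrazolide. It concluded that the step should run clearly downhill. That should mean an early transition state with C9-Cl8 only partly stretched. The forecaster reasoned that the anion would bind strongly to the two amine hydrogens of the flexible chain. It thought the hydrogen on the nitrogen linked to the fused rings would be the more acidic of the two. It reasoned that much of this binding would have to be reorganised as the anion moves to C9. The forecaster argued that the other pyrazolide nitrogen could keep some contact with the neighbouring amine hydrogen. It judged the pyrazolide a soft and stabilised nucleophile. It inferred a single figure for the barrier from these points. At the transition state C9-Cl8 should be stretched beyond its reactant length, and C9-N1 should remain well longer than its final length.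

For the energies, barriers count from the complex of both partners, in gas-phase free energy (low modes after Grimme, at 298 K and 1 atm), unless said otherwise. The neural network potential OrbMol v2 yielded the coordinates and energies.

Across the step the calculation yields a reaction energy of -37.3 kcal/mol, between the path's two minima, the products staying together as one complex. The climb comes out as a 21.2 kcal/mol barrier. The blind guess of 17.0 kcal/mol for the barrier ended up 4.2 kcal/mol too low. The path was followed from a single starting conformer.

Next, the bonds at the saddle point. Bond orders (Wiberg) and charges stem from GFN2-xTB. The saddle point shows C9-N1 with a bond order of 0.48 at the saddle point and C9-Cl8 with a bond order of 0.84. The pyrazolide has given up charge at the saddle point, and the substrate has taken up charge at the saddle point.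

Now the breaking bond. In the reactant the calculation shows a C9-Cl8 distance of 1.75 Å at the path's start, and the saddle point has a C9-Cl8 length of 1.83 Å at the saddle. The forecast of 1.95 Å for C9-Cl8 lay 0.12 Å too long.

On to the new bond: the product has C9-N1 of length 1.42 Å at the path's end, and the saddle point has C9-N1 of length 1.87 Å at the transition state. The forecast of 1.88 Å for C9-N1 turned out 0.01 Å too long. The potential approximates ωB97M-V/def2-TZVPD. The energy of the saddle point was lowered by three tenths of a kcal/mol, to agree with DFT on similar steps.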